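The forecaster could see the two drawn structures, the list of bonds that change, the level of theory and the medium; it could see no energy, no optimised geometry and no bond order. The reactant `[H]/N=[C:9]([O:1]C)/[CH:3]=[CH:2]/C` carries a methoxy group on C9, the carbon that is also doubly bonded to nitrogen. C9 is joined by a single bond to C3, and C3 is doubly bonded to C2, which bears a methyl group. In the product `C[O:1][CH:2](C)[CH:3]=[C:9]=N` the methoxy oxygen O1 sits on C2. The C2-O1 bond forms and the C9-O1 bond breaks. C3-C2 drops to a single bond, and C9-C3 rises to a double bond, so C9 ends up as the middle atom of two cumulated double bonds. O1 keeps its own methyl group throughout. The reacting atoms O1, C9, C3 and C2 form a ring of four atoms at the transition state.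

From these structures the forecaster reasoned that a single heavy atom would have to migrate across a three-carbon frame through a cramped four-membered arrangement, and that this arrangement should be unfavourable in its orbitals as well as in its geometry. The barrier was therefore expected to be high. The forecaster thought that the nitrogen would support positive character at C9 as the oxygen departs, and that the methyl group on C2 would do the same at the other terminus. It reasoned that the oxygen would then bridge two carbons in an arrangement with some ion-pair flavour, and that the gas phase would compensate such charge separation poorly. The forecaster argued that the bridging geometry should enforce partial bonds of nearly equal weight on both sides, so the saddle point was expected to be central. Both carbon-oxygen contacts were expected to be stretched to a like degree, with the breaking one guessed to be the shorter of the two because the forecaster thought that C9 would keep its grip on the oxygen until late.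

The geometry comes first. The optimised reactant has a C9-O1 distance of 1.38 Å at the reactant end of the path, and the saddle point shows a C9-O1 distance of 1.92 Å at the transition state. On this breaking bond, the forecast of 1.95 Å for C9-O1 is 0.03 Å longer than the calculated value and counts as a hit. The new contact appears in the same structure with a C2-O1 distance of 1.97 Å, against a C2-O1 distance of 1.42 Å at the product end of the path. The blind forecast of 2.05 Å for C2-O1 at the transition state is 0.08 Å longer than the calculated value and counts as a hit.

How far each bond has come is a matter of bond orders; by bond order is meant the Wiberg bond order in the IAO basis, by charge the IAO charge, at B3LYP-D3(BJ)/def2-SVP. The oxygen is bound on its two sides through C9-O1 with a bond order of 0.41 at the transition state and C2-O1 with a bond order of 0.44. The carbon frame has C3-C2 with a bond order of 1.32 and C9-C3 with a bond order of 1.38. In terms of progress, the two forming and breaking bonds have made 52% of their change in bond order on average, and along the path the bonds change in one stage. As for the place of the saddle point on the path, the blind forecast that the transition state would be central holds: the saddle point is central.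

The charges can be followed atom by atom. O1 goes from a charge of -0.38 e on O1 at the reactant end of the path to a charge of -0.46 e on O1 at the transition state. C2 goes from a charge of -0.09 e on C2 at the reactant end of the path to a charge of 0.09 e on C2 at the transition state.

The remaining question is the cost of reaching this four-membered arrangement. For the energies, what follows is electronic energy at ωB97M-V/def2-TZVP on geometries from B3LYP-D3(BJ)/def2-SVP in the gas phase wherever nothing else is named, with each barrier counted from the minimum at the reactant end of the path. The two minima are separated by a reaction energy in electronic energy between the minima at the two ends of the path at ωB97M-V/def2-TZVP//B3LYP-D3(BJ)/def2-SVP in the gas phase that comes to 17.3 kcal/mol. The calculation finds a 69.0 kcal/mol barrier in electronic energy above the minimum at the reactant end of the path at ωB97M-V/def2-TZVP//B3LYP-D3(BJ)/def2-SVP in the gas phase. The blind forecast of 45.0 kcal/mol for the barrier in electronic energy above the minimum at the reactant end of the path at ωB97M-V/def2-TZVP//B3LYP-D3(BJ)/def2-SVP in the gas phase lies 24.0 kcal/mol under the calculated value.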